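`COC(=O)C[N:1](C)C.C[CH2:4][Cl:2]`

The nitrogen N1 of `COC(=O)C[N:1](C)C` carries two methyl groups and a methylene group, and that methylene group is joined to the carbonyl carbon of a methyl ester. The ester group thus stands one carbon away from N1. The carbon C4 of `C[CH2:4][Cl:2]` carries a methyl group, two hydrogens and the chlorine Cl2. C4 is a primary carbon. The step as drawn is `COC(=O)C[N:1](C)C.C[CH2:4][Cl:2]>>COC(=O)C[N+:1](C)(C)[CH2:4]C.[Cl-:2]`. As drawn, from left to right, this step is a Menshutkin reaction (an amine with an alkyl halide). Two bonds change: N1-C4 forms and C4-Cl2 breaks. On the right-hand side N1 bears a positive formal charge and Cl2 stands as chloride.

The forecaster pictured N1 attacking C4 from the back side and Cl2 leaving in one motion through a single transition state. From the ester group one would expect a somewhat weaker nucleophile than a simpler amine. The forecaster thought that chloride would be a moderate leaving group. It reasoned that a primary carbon with a methyl group beyond it would react a little more slowly than a methyl carbon. The forecaster inferred a definite value for the barrier from this pairing of amine and chloride. The forecaster argued that charge separation would require C4-Cl2 to stretch considerably with N1-C4 still long. It concluded that C4-Cl2 would change before N1-C4 and that the transition state would lie late.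

The energies along the path rest on one convention: the level is B3LYP-D3(BJ)/ma-def2-SVP (with p functions on hydrogen) in a conductor-like polarizable continuum model of acetonitrile and the energies are given in electronic energy, unless something else is named; a barrier is counted from the complex of the two partners; the geometries were optimised in that medium too. The changing bonds are followed by length and by bond order, and by bond order is meant the Wiberg bond order in the IAO basis.

Attention goes to N1, C4 and Cl2: 27% into the stretch of the path in which the bonds change, the electronic energy at B3LYP-D3(BJ)/ma-def2-SVP (with p functions on hydrogen) in a conductor-like polarizable continuum model of acetonitrile stands at 10.4 kcal/mol above the complex of the two partners; N1-C4 is 2.44 Å long (bond order 0.16), C4-Cl2 is 2.21 Å long (0.63). Where does the transition state lie? The transition state lies at 41% of the stretch of the path in which the bonds change. For its height the calculation gives an 11.7 kcal/mol barrier in electronic energy above the complex of the two partners at B3LYP-D3(BJ)/ma-def2-SVP (with p functions on hydrogen) in a conductor-like polarizable continuum model of acetonitrile. Beside it stands an 18.5 kcal/mol barrier in electronic energy above the complex of the two partners at ωB97M-V/def2-TZVP//B3LYP-D3(BJ)/ma-def2-SVP (with p functions on hydrogen) in a conductor-like polarizable continuum model of acetonitrile. The blind forecast of 24.0 kcal/mol for the barrier in electronic energy above the complex of the two partners at B3LYP-D3(BJ)/ma-def2-SVP (with p functions on hydrogen) in a conductor-like polarizable continuum model of acetonitrile was 12.3 kcal/mol too high. As to position along the path, the blind forecast that the transition state would be late does not hold: judged by how far the bond changes have come, the transition state is central.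

The two changing bonds can each be placed on the stretch: C4-Cl2 reaches half of its change at 40% of the stretch of the path in which the bonds change, and N1-C4 reaches half of its change at 56% of that stretch. For the sequence of the two changes, the blind forecast that C4-Cl2 would change before N1-C4 along the path has the numbers leaning in its favour: they put C4-Cl2 ahead, though not by enough on every measure for a firm call.

Past the saddle point the atoms to look at are again N1, C4 and Cl2: 50% into the stretch of the path in which the bonds change, the electronic energy at B3LYP-D3(BJ)/ma-def2-SVP (with p functions on hydrogen) in a conductor-like polarizable continuum model of acetonitrile stands at 10.9 kcal/mol above the complex of the two partners; N1-C4 is 2.20 Å long (bond order 0.39), C4-Cl2 is 2.44 Å long (0.35). The point at 50% of that stretch is not the path's end: its energy stands 33.9 kcal/mol above the minimum at the product end of the path. The step has a -23.0 kcal/mol reaction energy in electronic energy between the minima at the two ends of the path at B3LYP-D3(BJ)/ma-def2-SVP (with p functions on hydrogen) in a conductor-like polarizable continuum model of acetonitrile. The blind forecast that the path would run in one stage holds: the path runs in one stage.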